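`c1ccc(O[C:5]([CH:2]=[C:4]=[O:6])=[O:10])cc1.CO[C:9]#[CH:7]>>CO[c:9]1[o:10][c:5](Oc2ccccc2)[cH:2][c:4](=[O:6])[cH:7]1`

`c1ccc(O[C:5]([CH:2]=[C:4]=[O:6])=[O:10])cc1.C[C:9]#[CH:7]>>C[c:9]1[o:10][c:5](Oc2ccccc2)[cH:2][c:4](=[O:6])[cH:7]1`

Read from left to right, both reactions drawn here are of one class: each is a [4+2] cycloaddition of an alpha-oxoketene with an alkyne to a 4H-pyran-4-one.

Single change between the drawings: the group on C9 is methoxy in the methoxy member and methyl in the methyl member. The alpha-oxoketene is the same molecule in both. It is a phenyl ester: C5 carries the phenoxy oxygen and the carbonyl oxygen O10, and it is joined to C2, a carbon with one hydrogen. C2 is double-bonded to the ketene carbon C4, which ends in O6. The alkyne is terminal in both, methoxyacetylene in the methoxy member and propyne in the methyl member, with the triple bond C9-C7 and a hydrogen on C7.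

Two bonds form in both members: O10-C9 and C4-C7. No bond breaks as drawn. O10-C5 drops to a single bond, and so does C2-C4. C5-C2 rises to a double bond, and C9-C7 drops to a double bond.

Where the changed group sits: directly on C9, an atom that gains a bond. Methoxy is attached there through its oxygen, methyl through its carbon. The product of each member has a six-membered ring. Its atoms, in order: O10, C9, C7, C4, C2, C5. O6 is the carbonyl oxygen on C4, the phenoxy group stays on C5, and C9 keeps methoxy in one pyranone and methyl in the other.

No lower barrier is named where the two lie within 1.0 kcal/mol; one set of geometries, from the gas phase, serves both media; every barrier below is an electronic energy at B3LYP-D3(BJ)/def2-SVP; the two barriers have the same kind of zero: the separated molecules. The barriers in the gas phase are 2.9 kcal/mol for the methoxy member and 13.8 kcal/mol for the methyl member; between the two lies a gap of 10.9 kcal/mol, the methoxy member being the lower. For the methoxy member the barrier in a conductor-like polarizable continuum model of toluene is 4.0 kcal/mol, for the methyl member it is 14.3 kcal/mol; between the two lies a gap of 10.3 kcal/mol, the methoxy member being the lower. The change from the gas phase to the conductor-like model of toluene moves the methoxy member's barrier by +1.1 kcal/mol and the methyl member's by +0.5 kcal/mol; the gap, the methyl member's barrier less the methoxy member's, goes from +10.9 kcal/mol to +10.3 kcal/mol: a move of 0.6 kcal/mol. Taking the counted pairs of the class together, 299 pairs of 216 reactions, a barrier's move has a median size of 1.4 kcal/mol, a gap's move one of 0.2 kcal/mol, and eight of ten gaps move by no more than 0.4 kcal/mol; among the 196 pairs with a called gap in the gas phase the order is the same in the conductor-like model of toluene for 181, the other way round for none and too close to call for 15; this pair is among those counted. As for a further pair of this class, what the gap is in the gas phase serves as the estimate in the conductor-like model of toluene, and eight of ten stay within 0.4 kcal/mol of that; against a gap's 0.2 kcal/mol, a barrier's own median move is 1.4 kcal/mol: twice as much or more; the 0.4 kcal/mol comes from the spread of the gaps' moves and says nothing of the error of the continuum model. For this pair the gap's move is 0.6 kcal/mol: beyond the 0.4 kcal/mol that covers eight cases of ten; the pair's order holds: the methoxy member has the lower barrier in the gas phase and in the conductor-like model of toluene.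

How often such an estimate holds was counted on some computed cases of the class; for further cases it may hold less often.

Outside that comparison, on the same geometries, the more reliable ωB97M-V/def2-TZVP gives gas-phase barriers of 9.6 kcal/mol for the methoxy member and 21.3 kcal/mol for the methyl member.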